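`C[C:9]#[N+:1][CH2-:5].COC(OC)/[CH:8]=[CH:6]\C`

The bonds to be made are C9-C6 and C5-C8, and the reaction as drawn is `C[C:9]#[N+:1][CH2-:5].COC(OC)/[CH:8]=[CH:6]\C>>COC(OC)[C@H:8]1[CH2:5][N:1]=[C:9](C)[C@H:6]1C`.

The step drawn here, read from left to right, is a 1,3-dipolar cycloaddition of a nitrile ylide to an alkene.

What does the ylide bring to these bonds? Its three reacting atoms stand in a row: C9 is joined by a triple bond to N1, and N1 by a single bond to C5. N1 carries the formal positive charge. C5, a methylene end, carries the formal negative charge, and C9 bears a methyl group.

What does the alkene bring? Its double bond joins C6 and C8, each of which has one hydrogen. C8 bears a dimethoxymethyl group and C6 a methyl group, and these two groups stand cis across the double bond as drawn.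

What is given up? No bond breaks outright. C6-C8 drops to a single bond, and the triple bond at N1 appears as a double bond to C9 in the product.

What comes out? The product is `COC(OC)[C@H:8]1[CH2:5][N:1]=[C:9](C)[C@H:6]1C`, a neutral five-membered ring of C5, N1, C9, C6 and C8, with C6 and C8 drawn as stereocentres.

All barriers rest on electronic energies from B3LYP-D3(BJ)/def2-SVP; nothing was optimised in a solvent model: the gas-phase geometries are kept, and the energy in such a model is computed on them as they are; as its zero a barrier has the separated molecules.

This step's barrier stands at 2.5 kcal/mol in the gas phase and at 3.3 kcal/mol in a conductor-like polarizable continuum model of toluene, and the shift is +0.8 kcal/mol.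

Looking at all 166 counted steps of this class, the shifts centre on a median of +1.0 kcal/mol, with eight of ten inside +0.5 kcal/mol to +1.5 kcal/mol; this step is one of the counted; it lies within that span.

With a further step of the class in view, add 1.0 kcal/mol to the value in the gas phase, and the result estimates that step's barrier in the conductor-like model of toluene, plus or minus 0.5 kcal/mol, the farthest that the span runs from its median; the margin tells how well the one medium's barrier can stand in for the other's, nothing on the continuum model's accuracy.

On the present step 2.5 kcal/mol plus 1.0 kcal/mol comes out at 3.5 kcal/mol, while the conductor-like model of toluene gives 3.3 kcal/mol, a distance of 0.2 kcal/mol, inside the margin; with nothing added the gap would be 0.8 kcal/mol.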